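Exam question: follow the step `COC[N:9]=[N+:6]=[N-:2].CCC[C:4]#[N:7]>>CCC[c:4]1[n:9](COC)[n:6][n:2][n:7]1` from its reactant end to its product end, and state where its transition state lies and how high it stands.

At the reactant end stand two molecules with no bond between them, `COC[N:9]=[N+:6]=[N-:2]` and `CCC[C:4]#[N:7]`. In the first, a chain of three nitrogen atoms runs N9, N6, N2: N9 carries the methoxymethyl group, N6 bears a formal positive charge and N2 a formal negative charge, and N9-N6 and N6-N2 are both drawn as double bonds. In the second, C4 carries the propyl group and is joined to N7 by a triple bond. As drawn, from left to right, this step is a 1,3-dipolar cycloaddition of an organic azide to a cyano group.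

The drawing of the product, `CCC[c:4]1[n:7][n:2][n:6][n:9]1COC`, fixes what has to change. Two bonds form, N9-C4 and N2-N7. The two ends of the nitrogen chain, N9 and N2, thus come to sit on the two atoms of the triple bond, C4 and N7. This closes a ring of five atoms, C4, N9, N6, N2 and N7, with the methoxymethyl group on N9 and the propyl group on C4. N9-N6, N6-N2 and C4-N7 remain as ring bonds, so the drawing shows no bond that breaks. The propyl group and the methoxymethyl group take part in neither forming bond. What the drawing leaves open is the height of the path and the place of its transition state.

Unless the sentence names something else, read every energy as electronic energy at B3LYP-D3(BJ)/def2-SVP in the gas phase and every barrier as measured from the complex of the two partners. For what follows, the bond orders are of Wiberg's kind, in the IAO basis and the charges are IAO charges.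

The two distances to read along the path are N9-C4 and N2-N7, and once 1% of the stretch of the path in which the bonds change lies behind, the electronic energy at B3LYP-D3(BJ)/def2-SVP in the gas phase has come to 15.2 kcal/mol above the complex of the two partners; N9-C4 measures 2.35 Å (bond order 0.08), N2-N7 measures 2.50 Å (0.05).

Where does the transition state lie? The transition state is reached at 40% of the stretch of the path in which the bonds change.

How high does it stand? That saddle point carries a barrier of 26.1 kcal/mol at B3LYP-D3(BJ)/def2-SVP in the gas phase, in electronic energy, above the complex of the two partners. Beside it stands a barrier of 30.0 kcal/mol at ωB97M-V/def2-TZVP//B3LYP-D3(BJ)/def2-SVP in the gas phase, in electronic energy, above the complex of the two partners.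

How far along their change in bond order do the forming bonds stand at the transition state? At the transition state the two forming bonds stand, on average, at 30% of their change in bond order; under 40% counts as early and over 60% as late, so it is early; the per cent of the stretch measures something else, the place on the way.

The path has a single stage.

Back at N9-C4 and N2-N7, once 99% of the stretch of the path in which the bonds change lies behind, the electronic energy at B3LYP-D3(BJ)/def2-SVP in the gas phase has come to 18.8 kcal/mol below the complex of the two partners; N9-C4 measures 1.39 Å (bond order 1.19), N2-N7 measures 1.42 Å (1.20).

The point at 99% of that stretch is not the path's end: its energy stands 6.6 kcal/mol above the minimum at the product end of the path. The calculation gives the step a -25.4 kcal/mol reaction energy at B3LYP-D3(BJ)/def2-SVP in the gas phase, in electronic energy, between the minima at the two ends of the path.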